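`C[C:9](=[O:3])[CH2:5][C:2]#N.[OH2:7]`

Bonds to make and break, by label, all lie among C9, C2, C5, O3, O7 and H7 in this step: `C[C:9](=[O:3])[CH2:5][C:2]#N.[OH2:7]>>C[C:9]([OH:3])([C:2]#N)[CH2:5][OH:7]`. In this step, as in every member of its class, a carbon-carbon bond forms, a carbon-oxygen bond forms, a hydrogen-oxygen bond forms, a carbon-carbon bond breaks, a hydrogen-oxygen bond breaks and a carbon-oxygen double bond becomes a single bond; the members are steps that start from two molecules, all from a public data set and recomputed here. The sorting looks at the changing bonds and at which of them share an atom, at nothing beyond in the molecules; the members hold up to 10 non-hydrogen atoms.

One molecule, `C[C:9](=[O:3])[CH2:5][C:2]#N`, is a methyl ketone: C9 carries the methyl group, the carbonyl oxygen O3 and the methylene carbon C5, and C5 carries the cyano group through its carbon C2. The other molecule, `[OH2:7]`, is water, with O7 bonded to H7 and to a further hydrogen that has no label. On the carbon skeleton, C5-C2 breaks and C9-C2 forms, which takes the cyano group off the methylene carbon and puts it on the carbonyl carbon. On the water side, O7-H7 breaks, C5-O7 forms as a new bond, and O3-H7 forms as a new bond. C9-O3 drops to a single bond. At the saddle point the reacting atoms form a ring of six atoms, running C9, C2, C5, O7, H7, O3. In the product, `C[C:9]([OH:3])([C:2]#N)[CH2:5][OH:7]`, C9 now bears a hydroxyl group through O3 and the cyano group through C2, and C5 bears a hydroxyl group through O7.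

B3LYP-D3(BJ)/def2-SVP for energies, geometries and harmonic frequencies alike, ideal gases at 298.15 K and 1 atm each; in this class two molecules meet at the saddle point, and barriers count from the separated molecules. The Gibbs free energy of activation is the electronic barrier plus the changes in zero-point energy and thermal enthalpy, plus the entropy term, which is minus the temperature times the change in entropy. +11.7 kcal/mol: that is the correction of this step, whose barrier is 71.2 kcal/mol in electronic energy and 82.9 kcal/mol in free energy. At the saddle point the two partners travel and tumble as one body; the free motion that is lost shows in the entropy term, +11.7 kcal/mol by itself. 33 steps of the class are counted: their median correction is +10.9 kcal/mol, and four of five run from +9.7 kcal/mol to +11.7 kcal/mol; this step's correction lies at the upper end of that range. With 10.9 kcal/mol added, the electronic barrier met the barrier in free energy within 1.2 kcal/mol in at least four of five counted steps; the same serves for a further step of the class. Applied here the rule yields 82.1 kcal/mol, the calculation 82.9 kcal/mol; that leaves 0.8 kcal/mol, which is inside the margin.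

How often such an estimate holds was counted on some computed cases of the class; for further cases it may hold less often.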